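`C[C:6]1=[C:9](c2ccoc2)[CH2:5]O[CH2:4]1`

Reading the drawing first. The ring has five atoms, one of them oxygen. C4 and C5 flank that oxygen, and each carries two hydrogens. C6 bears a methyl group, C9 bears a furyl group, and these two carbons share the ring double bond. C4 is joined to C6, and C5 is joined to C9. The step as drawn: `C[C:6]1=[C:9](c2ccoc2)[CH2:5]O[CH2:4]1>>C[c:6]1[c:9](-c2ccoc2)[cH:5]o[cH:4]1.[H][H]`. As drawn, from left to right, this step is a loss of dihydrogen from a five-membered ring (a 1,4-elimination across the ring). H5-H4 forms, while H5-C5 and C4-H4 break. The product ring is a furan, so C5-C9 and C6-C4 rise to double bonds and C9-C6 drops to a single bond.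

What would one expect from the structures alone? The forecaster reasoned that two strong carbon-hydrogen bonds would break at once against one weak partial bond. It expected the gain from the new furan ring to arrive late along the path. The forecaster judged that the methyl and furyl groups would be too remote to matter. The barrier should then stay close to that of the parent ring without them. For the overall energy, the forecaster thought the new ring would pay for only part of the lost bonds. The step should therefore be uphill.

Now for the numbers, starting with the convention: unless something else is named, an energy here is an electronic energy at ωB97M-V/def2-TZVP on geometries from B3LYP-D3(BJ)/def2-SVP in the gas phase, and a barrier is counted from the reactant at its lowest located minimum. The calculation puts the saddle point at a barrier of 54.4 kcal/mol in electronic energy above the reactant at its lowest located minimum at ωB97M-V/def2-TZVP//B3LYP-D3(BJ)/def2-SVP in the gas phase. The blind forecast of 50.0 kcal/mol for the barrier in electronic energy above the reactant at its lowest located minimum at ωB97M-V/def2-TZVP//B3LYP-D3(BJ)/def2-SVP in the gas phase came out 4.4 kcal/mol too low.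

That is the bare electronic figure, so now I go through the other kinds of energy. Zero-point energy enters next, giving a barrier of 49.9 kcal/mol in electronic energy with zero-point energy above the reactant at its lowest located minimum at ωB97M-V/def2-TZVP//B3LYP-D3(BJ)/def2-SVP in the gas phase. Enthalpy comes after that, with a barrier of 49.4 kcal/mol in enthalpy above the reactant at its lowest located minimum at ωB97M-V/def2-TZVP//B3LYP-D3(BJ)/def2-SVP in the gas phase. The harmonic free energy stands at a barrier of 50.4 kcal/mol in free energy (harmonic, 1 atm) above the reactant at its lowest located minimum at ωB97M-V/def2-TZVP//B3LYP-D3(BJ)/def2-SVP in the gas phase.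

Note to self on low modes after Grimme: each vibration's entropy is placed between that of a harmonic oscillator and that of a free rotor, the softer the vibration the closer to the rotor, while zero-point energy and enthalpy stay harmonic. With that treatment the entry is a barrier of 50.5 kcal/mol in free energy (low modes after Grimme, 1 atm) above the reactant at its lowest located minimum at ωB97M-V/def2-TZVP//B3LYP-D3(BJ)/def2-SVP in the gas phase. The other standard state gives a barrier of 50.4 kcal/mol in free energy (harmonic, 1 M) above the reactant at its lowest located minimum at ωB97M-V/def2-TZVP//B3LYP-D3(BJ)/def2-SVP in the gas phase, and for the low-mode version a barrier of 50.5 kcal/mol in free energy (low modes after Grimme, 1 M) above the reactant at its lowest located minimum at ωB97M-V/def2-TZVP//B3LYP-D3(BJ)/def2-SVP in the gas phase.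

Then the starting point of the count. The minimum at the reactant end of the path is a zero of its own, and from there the calculation has a barrier of 54.4 kcal/mol in electronic energy above the minimum at the reactant end of the path at ωB97M-V/def2-TZVP//B3LYP-D3(BJ)/def2-SVP in the gas phase.

Last, where the step leads. The path ends with a 14.7 kcal/mol reaction energy in electronic energy between the minima at the two ends of the path at ωB97M-V/def2-TZVP//B3LYP-D3(BJ)/def2-SVP in the gas phase. Next comes a 13.2 kcal/mol reaction energy in electronic energy between the minima at the two ends of the path at B3LYP-D3(BJ)/def2-SVP in the gas phase. The separate molecules give a 15.8 kcal/mol reaction energy in electronic energy between the separate, relaxed molecules of the two sides at ωB97M-V/def2-TZVP//B3LYP-D3(BJ)/def2-SVP in the gas phase. As for the overall energy, the blind forecast of 10.0 kcal/mol for the reaction energy in electronic energy between the separate, relaxed molecules of the two sides at ωB97M-V/def2-TZVP//B3LYP-D3(BJ)/def2-SVP in the gas phase came out 5.8 kcal/mol too low.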